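What can be trusted before any number appears? Only the drawing: `CC[SiH2:1][N:5](C)[C:2](C)=[O:8]>>CC[SiH2:1][O:8]/[C:2](C)=[N:5]/C`. On the left, Si1 carries an ethyl group and two hydrogens and is bonded to N5. N5 also carries a methyl group and is bonded to C2, and C2 carries a methyl group and a double bond to O8. On the right, Si1 is bonded to O8, and N5 keeps its methyl group. Si1-O8 forms and Si1-N5 breaks. N5-C2 rises to a double bond, and C2-O8 drops to a single bond.

The step drawn here, read from left to right, is a 1,3-shift of a silyl group from nitrogen to oxygen.

The drawing leaves two things open. How high is the saddle point between these two ends? And when someone names "the barrier", which of several possible numbers is meant? A sceptic wants the convention stated before any value. Here, energies are given in electronic energy at ωB97M-V/def2-TZVP//B3LYP-D3(BJ)/def2-SVP in the gas phase, unless something else is named, and a barrier is counted from the reactant at its lowest located minimum. For this saddle point the calculation arrives at a barrier of 13.5 kcal/mol in electronic energy above the reactant at its lowest located minimum at ωB97M-V/def2-TZVP//B3LYP-D3(BJ)/def2-SVP in the gas phase.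

That is a bare electronic energy, so what happens when the kind of energy is changed? With zero-point energy included, the step shows a barrier of 12.8 kcal/mol in electronic energy with zero-point energy above the reactant at its lowest located minimum at ωB97M-V/def2-TZVP//B3LYP-D3(BJ)/def2-SVP in the gas phase. As an enthalpy, the saddle point stands at a barrier of 12.7 kcal/mol in enthalpy above the reactant at its lowest located minimum at ωB97M-V/def2-TZVP//B3LYP-D3(BJ)/def2-SVP in the gas phase. The free energy brings a barrier of 12.5 kcal/mol in free energy (harmonic, 1 atm) above the reactant at its lowest located minimum at ωB97M-V/def2-TZVP//B3LYP-D3(BJ)/def2-SVP in the gas phase. A different treatment of the low modes brings a barrier of 12.8 kcal/mol in free energy (low modes after Grimme, 1 atm) above the reactant at its lowest located minimum at ωB97M-V/def2-TZVP//B3LYP-D3(BJ)/def2-SVP in the gas phase.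

The standard state of a free energy for a dissolved species is the reference concentration at which that species is counted. Does that choice need checking here? On that footing the harmonic treatment yields a barrier of 12.5 kcal/mol in free energy (harmonic, 1 M) above the reactant at its lowest located minimum at ωB97M-V/def2-TZVP//B3LYP-D3(BJ)/def2-SVP in the gas phase. The treatment after Grimme yields a barrier of 12.8 kcal/mol in free energy (low modes after Grimme, 1 M) above the reactant at its lowest located minimum at ωB97M-V/def2-TZVP//B3LYP-D3(BJ)/def2-SVP in the gas phase.

What about the level at which the geometry itself was optimised? There, going from electronic energy to electronic energy with zero-point energy at B3LYP-D3(BJ)/def2-SVP in the gas phase moves the barrier, counted from the reactant at its lowest located minimum, by 0.7 kcal/mol, which counts as about the same. For the enthalpy, going from electronic energy to enthalpy at B3LYP-D3(BJ)/def2-SVP in the gas phase moves the barrier, counted from the reactant at its lowest located minimum, by 0.9 kcal/mol, which counts as about the same. For the free energy, going from electronic energy to free energy (low modes after Grimme, 1 atm) at B3LYP-D3(BJ)/def2-SVP in the gas phase moves the barrier, counted from the reactant at its lowest located minimum, by 0.7 kcal/mol, which counts as about the same. With the other standard state, going from electronic energy to free energy (low modes after Grimme, 1 M) at B3LYP-D3(BJ)/def2-SVP in the gas phase moves the barrier, counted from the reactant at its lowest located minimum, by 0.7 kcal/mol, which counts as about the same.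

The next thing to question is the method itself, with the atoms left exactly where they are. The answer comes as a row of values: with the saddle point and the minima on both sides kept as optimised at B3LYP-D3(BJ)/def2-SVP, the barrier in electronic energy above the reactant at its lowest located minimum in the gas phase comes to 15.8 kcal/mol at B3LYP-D3(BJ)/def2-SVP, 15.0 kcal/mol at B3LYP-D3(BJ)/def2-TZVP, 15.7 kcal/mol at ωB97X-D/def2-SVP, 14.8 kcal/mol at ωB97X-D/def2-TZVP and 13.5 kcal/mol at ωB97M-V/def2-TZVP. Taking a larger basis set on the functional of the geometry, set against B3LYP-D3(BJ)/def2-SVP, B3LYP-D3(BJ)/def2-TZVP//B3LYP-D3(BJ)/def2-SVP moves the barrier, counted from the reactant at its lowest located minimum, by 0.8 kcal/mol, which counts as about the same, both in electronic energy in the gas phase. Changing the functional on the same basis set, set against B3LYP-D3(BJ)/def2-SVP, ωB97X-D/def2-SVP//B3LYP-D3(BJ)/def2-SVP moves the barrier, counted from the reactant at its lowest located minimum, by 0.0 kcal/mol, which counts as about the same, both in electronic energy in the gas phase.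

One question remains about the barrier: what does a surrounding continuum do to it? Going from the gas phase to a conductor-like polarizable continuum model of acetonitrile at B3LYP-D3(BJ)/def2-SVP, in electronic energy, moves the barrier, counted from the reactant at its lowest located minimum, by 0.3 kcal/mol, which counts as about the same. With the second model of that medium, going from the gas phase to the SMD (solvation model based on density) continuum model of acetonitrile at B3LYP-D3(BJ)/def2-SVP, in electronic energy, moves the barrier, counted from the reactant at its lowest located minimum, by 0.8 kcal/mol, which counts as about the same. Turning to the other medium, going from the gas phase to a conductor-like polarizable continuum model of toluene at B3LYP-D3(BJ)/def2-SVP, in electronic energy, moves the barrier, counted from the reactant at its lowest located minimum, by 0.2 kcal/mol, which counts as about the same. Its second model completes the set: going from the gas phase to the SMD (solvation model based on density) continuum model of toluene at B3LYP-D3(BJ)/def2-SVP, in electronic energy, moves the barrier, counted from the reactant at its lowest located minimum, by 0.3 kcal/mol, which counts as about the same.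

Where does the step lead?

The step carries a 5.5 kcal/mol reaction energy in electronic energy between the minima at the two ends of the path at B3LYP-D3(BJ)/def2-SVP in the gas phase.

The step also carries a 4.0 kcal/mol reaction energy in electronic energy between the minima at the two ends of the path at ωB97M-V/def2-TZVP//B3LYP-D3(BJ)/def2-SVP in the gas phase.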